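`O=C[C:1](C=O)=[S+:6][O-:4].C[C:2]#[C:5]Br`

Two bonds have to be made here, C1-C2 and O4-C5, in the step `O=C[C:1](C=O)=[S+:6][O-:4].C[C:2]#[C:5]Br>>C[C:2]1=[C:5](Br)[O:4][S:6][C:1]1(C=O)C=O`. As drawn, no bond breaks outright. C1-S6 drops to a single bond, and C2-C5 is drawn triple on the left and double on the right. As drawn, from left to right, this step is a 1,3-dipolar cycloaddition of a sulfine (a thiocarbonyl oxide) to an alkyne.

Let's read the partners on the board. C1 carries two aldehyde groups and a double bond to S6, and S6 carries O4; the formal charges sit on S6, plus, and on O4, minus. On the other partner, C2 bears a methyl group and C5 bears the bromine. So C1 ends up joined to C2, O4 ends up joined to C5, and the drawn product is a five-membered ring of C1, C2, C5, O4 and S6 with no formal charges left. At the saddle point, the reacting atoms form a ring of five atoms.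

We take the saddle point and the minima on both sides from an optimisation at B3LYP-D3(BJ)/def2-SVP; every other level here is a single point on those structures. How high is the saddle point at the level of the geometry? And what do the other levels give for it?

Unless something else is named, barriers are counted from the separated molecules and given in electronic energy, in the gas phase, at B3LYP-D3(BJ)/def2-SVP. For this step the calculation gives an 11.7 kcal/mol barrier above the separated molecules, in electronic energy at B3LYP-D3(BJ)/def2-SVP in the gas phase.

Now we keep the structures and go through the other levels, one functional after another, one basis set after another. We start with a 20.5 kcal/mol barrier above the separated molecules, in electronic energy at B3LYP/6-31G(d)//B3LYP-D3(BJ)/def2-SVP in the gas phase. On that basis set, a change of functional brings a 15.5 kcal/mol barrier above the separated molecules, in electronic energy at M06-2X/6-31G(d)//B3LYP-D3(BJ)/def2-SVP in the gas phase. On the basis set of the geometry, a third functional brings an 11.8 kcal/mol barrier above the separated molecules, in electronic energy at PBE0-D3(BJ)/def2-SVP//B3LYP-D3(BJ)/def2-SVP in the gas phase. That functional on a further basis set brings an 18.2 kcal/mol barrier above the separated molecules, in electronic energy at PBE0-D3(BJ)/def2-TZVP//B3LYP-D3(BJ)/def2-SVP in the gas phase.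

What about the two ends of the step, the ring against its two partners? At the level of the geometry we have a -59.9 kcal/mol reaction energy between the separate, relaxed molecules of the two sides, in electronic energy at B3LYP-D3(BJ)/def2-SVP in the gas phase. In the order we used for the barriers, we then have a -49.5 kcal/mol reaction energy between the separate, relaxed molecules of the two sides, in electronic energy at B3LYP/6-31G(d)//B3LYP-D3(BJ)/def2-SVP in the gas phase. Next comes a -64.4 kcal/mol reaction energy between the separate, relaxed molecules of the two sides, in electronic energy at M06-2X/6-31G(d)//B3LYP-D3(BJ)/def2-SVP in the gas phase. The third functional brings a -66.9 kcal/mol reaction energy between the separate, relaxed molecules of the two sides, in electronic energy at PBE0-D3(BJ)/def2-SVP//B3LYP-D3(BJ)/def2-SVP in the gas phase. Its further basis set brings a -53.2 kcal/mol reaction energy between the separate, relaxed molecules of the two sides, in electronic energy at PBE0-D3(BJ)/def2-TZVP//B3LYP-D3(BJ)/def2-SVP in the gas phase.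

How far does each barrier stand from the one at the level of the geometry? Taking the levels in the same order, from B3LYP-D3(BJ)/def2-SVP to B3LYP/6-31G(d)//B3LYP-D3(BJ)/def2-SVP the barrier, counted from the separated molecules, rises by 8.8 kcal/mol; both barriers are in electronic energy in the gas phase. For the change of functional on that basis set, from B3LYP-D3(BJ)/def2-SVP to M06-2X/6-31G(d)//B3LYP-D3(BJ)/def2-SVP the barrier, counted from the separated molecules, rises by 3.8 kcal/mol; both barriers are in electronic energy in the gas phase. With the third functional, from B3LYP-D3(BJ)/def2-SVP to PBE0-D3(BJ)/def2-SVP//B3LYP-D3(BJ)/def2-SVP the barrier, counted from the separated molecules, moves by 0.1 kcal/mol: the two values count as about the same; both barriers are in electronic energy in the gas phase. Finally, from B3LYP-D3(BJ)/def2-SVP to PBE0-D3(BJ)/def2-TZVP//B3LYP-D3(BJ)/def2-SVP the barrier, counted from the separated molecules, rises by 6.5 kcal/mol; both barriers are in electronic energy in the gas phase.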